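`C[C@@H:3]1[O:2]C=N[CH2:1]1`

The bonds C1-H3, C3-H3 and C3-C1 are the ones to be made and broken in `C[C@@H:3]1[O:2]C=N[CH2:1]1>>C[C-:3]=[O+:2]/C=N\[CH3:1]`. The steps classed with this one are steps that start from one molecule, taken from two public data sets and computed anew; they share one pattern of bonds with it: a carbon-hydrogen bond forms, a carbon-carbon bond breaks, a carbon-hydrogen bond breaks and a carbon-oxygen single bond becomes a double bond. The sorting looks at the changing bonds and at which of them share an atom, at nothing beyond in the molecule; the members hold up to 10 non-hydrogen atoms.

What is the starting molecule? It is a five-membered ring built from C3, O2, a carbon bearing one hydrogen, a nitrogen and C1, with a double bond between that carbon and the nitrogen. C3 is a stereocentre: it is bonded to O2, C1, a methyl group and H3. C1 is a methylene carbon, bonded to the ring nitrogen and to C3.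

Which changes connect the two sides? C3-H3 breaks and C1-H3 forms, which places H3 on C1. C3-C1 breaks in the same step, and the ring opens. C3-O2 rises to a double bond. Both sides hold the same atoms, and one molecule gives one molecule.

What is new in the product? It is an open chain. C1 is now a methyl group on the nitrogen. C3 bears no hydrogen and carries a formal negative charge, and O2, joined to it by the new double bond, carries a formal positive charge.

One level throughout, B3LYP-D3(BJ)/def2-SVP, gas phase, geometries and harmonic frequencies included; in this class one molecule passes through the saddle point; each barrier is taken from the minimum at the reactant end of the path. Vibrations keep half a quantum each even at absolute zero: the zero-point energy; its change on the way to the saddle point goes into the barrier. For this step the calculation gives 84.4 kcal/mol in electronic energy and 79.1 kcal/mol with zero-point energy: its correction is -5.3 kcal/mol. In the 199 steps counted for this class the median correction is -4.3 kcal/mol, four in five from -5.3 kcal/mol to -3.2 kcal/mol; this step's correction lies at the lower end of that range. On a further step of the class take 4.3 kcal/mol off the electronic barrier and keep a margin of 1.1 kcal/mol: that held in at least four of five counted steps. Tried on this step: 84.4 kcal/mol with 4.3 kcal/mol taken off comes to 80.1 kcal/mol; the calculation gives 79.1 kcal/mol: 1.0 kcal/mol off, inside the margin.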